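`Cl[C:3][CH2:9]C1CCCC1`

The single change sits on C9: a cyclopentyl group in `Cl[C:3][CH2:9]C1CCCC1` and a 4-methoxyphenyl group in `COc1ccc([CH2:9][C:3]Cl)cc1`. The cyclopentyl group is a saturated ring of five carbons. The 4-methoxyphenyl group is a benzene ring of six carbons, with a methoxy group opposite its point of attachment. The rest of the structure is the same in both: C3 carries only the chlorine and C9.

What happens to these two structures? The cyclopentyl reaction is `Cl[C:3][CH2:9]C1CCCC1>>Cl/[CH:3]=[CH:9]/C1CCCC1`, and the 4-methoxyphenyl reaction is `COc1ccc([CH2:9][C:3]Cl)cc1>>COc1ccc(/[CH:9]=[CH:3]/Cl)cc1`. In each, H9 moves from C9 to C3: H9-C3 forms, H9-C9 breaks, and C9-C3 rises to a double bond. The varied group stands directly on C9, an atom that loses H9.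

Two things are open. Does exchanging the group on C9 alter the barrier, and in which direction? Does the exchange also reach the transition state, at H9-C9, at H9-C3, or at neither?

The barrier comes first. For the energies, the level is ωB97M-V/def2-TZVP//B3LYP-D3(BJ)/def2-SVP in the gas phase, the energies are given in electronic energy and a barrier is counted from the minimum at the reactant end of the path, unless something else is named. Between the two structures, from the cyclopentyl member to the 4-methoxyphenyl member the barrier in electronic energy above the minimum at the reactant end of the path at ωB97M-V/def2-TZVP//B3LYP-D3(BJ)/def2-SVP in the gas phase goes down by 1.8 kcal/mol, from 8.6 kcal/mol to 6.8 kcal/mol.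

Now the transition states. The atom that carries the group is C9, and the bond to ask about there is H9-C9. Bond orders are Wiberg bond orders in the IAO basis, at B3LYP-D3(BJ)/def2-SVP. At this bond, the two members are about the same in the H9-C9 distance and the synchronicity, all at the transition state.

What of the new bond at C3, one atom away from the group? The optimised structures show H9-C3 measuring 1.33 Å at the transition state of the cyclopentyl member and H9-C3 measuring 1.36 Å at the transition state of the 4-methoxyphenyl member.

How do the two bonds to H9 stand to one another within each structure? H9-C3 at the transition state of the cyclopentyl member, 1.33 Å, and H9-C9, 1.30 Å, are about the same. In the other structure, H9-C9 at the transition state of the 4-methoxyphenyl member, 1.28 Å, is shorter than H9-C3, 1.36 Å.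

How far have the bonds come by this point? On average the two forming and breaking bonds stand at 46% of their change in bond order at the transition state of the cyclopentyl member, and on average the two forming and breaking bonds stand at 41% of their change in bond order at the transition state of the 4-methoxyphenyl member. Along the path, the transition state is central in both members.

Where does each step end, once H9 has settled on C3? The reaction energy in electronic energy between the minima at the two ends of the path at ωB97M-V/def2-TZVP//B3LYP-D3(BJ)/def2-SVP in the gas phase for the cyclopentyl member, -58.1 kcal/mol, is higher than that for the 4-methoxyphenyl member, -60.1 kcal/mol.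

A second pair of barriers stands beside the first pair. The calculation has a barrier of 9.5 kcal/mol in electronic energy above the minimum at the reactant end of the path at B3LYP-D3(BJ)/def2-SVP in the gas phase for the cyclopentyl member. Next to it comes a barrier of 6.4 kcal/mol in electronic energy above the minimum at the reactant end of the path at B3LYP-D3(BJ)/def2-SVP in the gas phase for the 4-methoxyphenyl member.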